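Which bonds change in the step `[H]/[N:1]=[N:7]/[C:9](=C)[C:4](N)=O>>C=[C:9]=[N:7][NH:1][C:4](N)=O`, how far is its barrier corrected, and what margin does a further step of its class need? The bonds change in a ring of four reacting atoms at the saddle point: C4, C9, N7 and N1. The bonds that change in this step: a carbon-nitrogen bond forms, a carbon-carbon bond breaks, a carbon-nitrogen single bond becomes a double bond and a nitrogen-nitrogen double bond becomes a single bond; the members of its class, steps that start from one molecule, drawn from a public data set and recomputed here, share this pattern. In the steps of one class the same bonds change and the same ones share an atom; the members have at most 10 non-hydrogen atoms. The reactant is an open chain. N1 carries one hydrogen and a double bond to N7. N7 has a single bond to C9. C9 bears a terminal methylene group through a carbon-carbon double bond and is joined by a single bond to C4. C4 is the carbonyl carbon of a primary amide, with its oxygen on a double bond and its amino group on a single bond. In the step this amide group leaves C9 and attaches to N1, the other end of the nitrogen pair: C4-C9 breaks and C4-N1 forms. C9-N7 rises to a double bond, and N7-N1 drops to a single bond. The product is a chain with two adjacent double bonds at C9, one to the methylene carbon and one to N7. N1 now bears its hydrogen, N7 and C4, and C4 now bears two nitrogen atoms and the oxygen. The two barriers are taken from the minimum at the reactant end of the path; one level serves throughout, B3LYP-D3(BJ)/def2-SVP in the gas phase, for geometries and harmonic frequencies too; in this class one molecule passes through the saddle point. A barrier with zero-point energy is the electronic barrier plus the change in the energy that vibrations retain at absolute zero. This step's barrier goes from 66.6 kcal/mol in electronic energy to 64.0 kcal/mol with zero-point energy: by -2.6 kcal/mol. Four in five of 31 counted steps of the class show a correction from -2.9 kcal/mol to -1.4 kcal/mol, median -2.1 kcal/mol; this step's correction lies inside that range. An estimate for a further step of the class: its electronic barrier with 2.1 kcal/mol taken off, give or take 0.8 kcal/mol; at least four counted steps in five bear that out. 66.6 kcal/mol less 2.1 kcal/mol leaves 64.5 kcal/mol; computed: 64.0 kcal/mol; the gap, 0.5 kcal/mol, lies inside the margin.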